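On seeing the two double bonds side by side, the forecaster thought that a four-centre closure with both new bonds forming evenly would be unfavourable. It reasoned that one new bond should be advanced at the saddle point while the other should be hardly begun, and that the barrier should be costly.

What do the structures themselves say? The reactants are `N[C:2](N)=[NH:9]` and `C[CH:3]=[CH2:7]`, and the product is `C[C@H:3]1[NH:9][C:2](N)(N)[CH2:7]1`. Two bonds are new in the product: C7-C2 forms, and C3-N9 forms. C3-C7 drops to a single bond, and C2-N9 drops to a single bond. The four reacting atoms make up a ring of four atoms at the transition state, and the same four atoms are the ring of the product.

Which of the two new bonds would be the shorter one at the saddle point? The forecaster reasoned that C2 should be the electrophilic end of its double bond and that N9 should be the nucleophilic end. It reasoned that propene would offer C7 for attack, since positive character would then gather on C3, where the methyl group could stabilise it. The forecaster concluded that C7-C2 should be the shorter contact and that C3-N9 should remain long. The forecaster argued that the amino groups would make C2 a poor electrophile, that propene would be a weak partner, and that the small ring and the orbital mismatch would add to the cost. The forecaster judged that the transition state should be central, since one bond would be advanced, the other would be behind, and the product would not be strongly favoured.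

What has to be known first is the geometry. The calculation gives lengths of 2.59 Å for C7-C2 and 1.60 Å for C3-N9 at the transition state. A distance alone says nothing on how much bonding there is, and for that a definition is needed: by bond order is meant the Wiberg bond order in the IAO basis, by charge the IAO charge, at B3LYP-D3(BJ)/def2-SVP on the data set's geometries. On that footing, the bond order of C7-C2 at the transition state, 0.11, is smaller than that of C3-N9, 0.78. On how far each has come: C7-C2 has made 12% of its change in bond order at the transition state, and C3-N9 has made 78% of its change in bond order. The calculation also gives a synchronicity of 0.27 at the transition state. Where does the charge sit? The calculation puts -0.77 e on C7 at the transition state and 0.46 e on C2. The two old double bonds show a bond order of 1.13 for C3-C7 and a bond order of 1.28 for C2-N9.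

Next comes the question of height, and before any energy its convention must be fixed: what follows is electronic energy at B3LYP-D3/TZVP in the gas phase wherever nothing else is named, with each barrier counted from the separate reactants, each as the data set optimised it on its own. The energies are the RGD1 data set's own, at B3LYP-D3/TZVP; the set assigned the saddle point to this reaction with a trained classifier and reports no path followed from it at a DFT level; bond orders and charges are ours, at B3LYP-D3(BJ)/def2-SVP on the data set's geometries. The calculation gives a barrier of 55.4 kcal/mol in electronic energy at B3LYP-D3/TZVP in the gas phase (above the separate reactants, each as the data set optimised it on its own). How do the two sides stand to each other? The calculation gives a reaction energy of 5.6 kcal/mol in electronic energy at B3LYP-D3/TZVP in the gas phase (between the molecules of the two sides, each as the data set optimised it on its own). For the back reaction it gives a reverse barrier of 49.8 kcal/mol in electronic energy at B3LYP-D3/TZVP in the gas phase (above the product as the data set optimised it on its own).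

Now the guesses, item by item. On the carbon-carbon contact: the blind forecast of 2.05 Å for C7-C2 at the transition state came out 0.54 Å too short. On the carbon-nitrogen contact: the forecast of 2.35 Å for C3-N9 came out 0.75 Å too long. On the height: the blind forecast of 44.0 kcal/mol for the barrier in electronic energy at B3LYP-D3/TZVP in the gas phase (above the separate reactants, each as the data set optimised it on its own) came out 11.4 kcal/mol too low. On the place of the saddle point between the two sides, on average the two forming bonds stand at 45% of their change in bond order at the transition state, and the blind forecast that the transition state would be central holds: the transition state is central.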